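The forecaster saw the drawn structures, the bonds that change, the level and the medium. It saw no number from the calculation. I begin where it began, with the drawing: `c1cncc(/[CH:6]=[CH:1]/[CH2:5][B:2]2OCCO2)c1>>c1cncc([C@@H:6]([CH:1]=[CH2:5])[B:2]2OCCO2)c1`.

As drawn, from left to right, this step is a 1,3-borotropic shift of an allylboron compound.

I read the left side atom by atom. C6 carries the pyridine ring and a double bond to C1. C1 is joined to C5 by a single bond. C5 is a methylene carbon and holds B2. B2 also carries two oxygens of its ring. That settles the left side.

Now the right side. B2 sits on C6, and C6 still carries the pyridine ring. C1 and C5 make a terminal double bond. So B2-C5 breaks and B2-C6 forms. C5-C1 rises to a double bond, and C1-C6 drops to a single bond. The atoms on both sides are the same, so nothing enters and nothing leaves. I have the changes. Next comes the reasoning that was possible from the drawing alone.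

The forecaster pictured a bridged transition state with boron spanning C5 and C6. It pictured the empty boron orbital engaging the allyl pi system. The forecaster reasoned that the oxygen lone pairs were already feeding that orbital. Boron should then be a weak electrophile. The bridging contact should suffer, and the barrier should go up with it.

The forecaster then turned to the pyridine ring on C6. It argued that the ring would give up its conjugation with the alkene on the way to product. It thought the new carbon-boron bond would repay only part of that loss. The step should therefore be mildly uphill. The forecaster concluded that the transition state would be central, a symmetric bridged structure. Both partial bonds should be stretched well past a normal carbon-boron single bond. The bond to C5 should be a little longer than the bond to C6, given the uphill step.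

That is the forecast. I go to the calculation one item at a time, and I begin with the bond that goes. The reactant has B2-C5 measuring 1.57 Å at the reactant end of the path. The saddle point has B2-C5 measuring 1.92 Å at the transition state. The forecast of 2.20 Å for B2-C5 is 0.28 Å longer than the calculated value.

Now the bond that comes. The optimised saddle point has B2-C6 measuring 1.83 Å. The forecast of 2.12 Å for B2-C6 is 0.29 Å longer than the calculated value. At the far end of the path I read B2-C6 measuring 1.58 Å at the product end of the path. I put the two partial bonds side by side. B2-C6 at the transition state, 1.83 Å, is shorter than B2-C5, 1.92 Å.

Next I want the height. Unless something else is named, an energy here is an enthalpy at ωB97X-D/def2-TZVP on geometries from B3LYP-D3(BJ)/def2-SVP in the gas phase, and a barrier is counted from the minimum at the reactant end of the path. For the whole step I note a 5.1 kcal/mol reaction energy in enthalpy between the minima at the two ends of the path at ωB97X-D/def2-TZVP//B3LYP-D3(BJ)/def2-SVP in the gas phase. For the climb, the calculation gives a barrier in enthalpy above the minimum at the reactant end of the path at ωB97X-D/def2-TZVP//B3LYP-D3(BJ)/def2-SVP in the gas phase that comes to 39.9 kcal/mol. The blind forecast of 28.0 kcal/mol for the barrier in enthalpy above the minimum at the reactant end of the path at ωB97X-D/def2-TZVP//B3LYP-D3(BJ)/def2-SVP in the gas phase lies 11.9 kcal/mol under the calculated value.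

What remains is the look of the saddle point. Along the path the bonds change in one stage. How far have the bonds come? The bond orders are of Wiberg's kind, in the IAO basis and the charges are IAO charges, at B3LYP-D3(BJ)/def2-SVP. The two bonds to boron carry a bond order of 0.49 for B2-C6 at the transition state and a bond order of 0.44 for B2-C5. Within the carbon chain I read a bond order of 1.33 for C5-C1 and a bond order of 1.19 for C1-C6.

I check the charges too, atom by atom. Boron appears as B2 with a charge of 0.50 e at the reactant end of the path and as B2 with a charge of 0.50 e at the transition state. The carbon that loses boron appears as C5 with a charge of -0.40 e at the reactant end of the path and as C5 with a charge of -0.34 e at the transition state. The carbon that receives boron appears as C6 with a charge of -0.16 e at the reactant end of the path and as C6 with a charge of -0.22 e at the transition state.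

Now the progress of the two bonds to boron. B2-C6 has made 52% of its change in bond order. B2-C5 has made 55% of its change in bond order. The two forming and breaking bonds have made 54% of their change in bond order on average. Beside these I place a synchronicity of 0.97 at the transition state. The blind forecast that the transition state would be central holds: this is a central transition state.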